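`COCc1cccc([C:5]#[N+:4][S-:9])c1.C[CH:3]=[CH2:7]>>COCc1cccc([C:5]2=[N:4][S:9][C@H:3](C)[CH2:7]2)c1`

`CCOc1cccc([C:5]#[N+:4][S-:9])c1.C[CH:3]=[CH2:7]>>CCOc1cccc([C:5]2=[N:4][S:9][C@H:3](C)[CH2:7]2)c1`

As drawn, from left to right, either reaction is a 1,3-dipolar cycloaddition of a nitrile sulfide to an alkene.

What stays the same in the methoxymethyl member and the ethoxy member: the partner is propene in both, and the reacting end of the other molecule is identical. That molecule is a benzene ring carrying the nitrile sulfide unit, with C5, N4 and S9 in a row, C5 attached to the ring, a formal plus on N4 and a formal minus on S9. In propene, C3 bears the methyl group and C7 is the methylene end.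

Two bonds form: C5-C7 and S9-C3. C7-C3 drops to a single bond. C5-N4 is drawn triple in the reactant and double in the product, and the product drawing carries no formal charges.

The one change is the other substituent on the benzene ring. The methoxymethyl member has a methylene carbon attached to the ring, then oxygen, then methyl. The ethoxy member has oxygen attached to the ring, then a methylene carbon, then methyl. Each group holds two carbons and one oxygen. In both members the group stands meta to the ring carbon that bears C5, with one ring carbon between them. It sits on no atom that gains a bond and on no neighbour of one.

Each product keeps its substituted benzene ring and carries a new five-membered ring of one sulfur, one nitrogen and three carbons. That ring runs C5, N4, S9, C3, C7 and back to C5, with the methyl group on C3, drawn as one configuration.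

At 1.0 kcal/mol or less a gap counts as too close to call; both members' barriers are counted from the separated molecules; one set of geometries, from B3LYP-D3(BJ)/def2-SVP, serves both levels; the kind of energy and the medium stay the same throughout: electronic energy, in the gas phase.

At B3LYP-D3(BJ)/def2-SVP the barrier is 5.0 kcal/mol for the methoxymethyl member and 5.9 kcal/mol for the ethoxy member, a gap of 0.9 kcal/mol: too close to call.

For the methoxymethyl member the barrier at ωB97M-V/def2-TZVP is 9.6 kcal/mol, for the ethoxy member it is 10.8 kcal/mol; the methoxymethyl member's is the lower by 1.2 kcal/mol.

The barriers move by +4.6 kcal/mol for the methoxymethyl member and by +4.9 kcal/mol for the ethoxy member between B3LYP-D3(BJ)/def2-SVP and ωB97M-V/def2-TZVP: the gap (the ethoxy member's barrier less the methoxymethyl member's) goes from +0.9 kcal/mol to +1.2 kcal/mol and so moves by 0.3 kcal/mol.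

Over 522 counted pairs, made of 364 reactions of this class, a barrier's move has a median size of 5.1 kcal/mol, a gap's move one of 0.4 kcal/mol, and eight of ten gaps move by no more than 0.8 kcal/mol; the order that is called at B3LYP-D3(BJ)/def2-SVP, in 284 pairs, stands at ωB97M-V/def2-TZVP in 243, is turned round in none and is too close to call in 41; this pair is among those counted.

If a further pair of this class is in question, take the gap at B3LYP-D3(BJ)/def2-SVP as the estimate of the gap at ωB97M-V/def2-TZVP, usually to within 0.8 kcal/mol; against a gap's 0.4 kcal/mol, a barrier's own median move is 5.1 kcal/mol: twice as much or more; how true either level is lies outside these numbers.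

This pair's own move of the gap, 0.3 kcal/mol, lies within the 0.8 kcal/mol of eight in ten; the order of the two is too close to call at B3LYP-D3(BJ)/def2-SVP and called at ωB97M-V/def2-TZVP, with the methoxymethyl member the lower.

How often such an estimate holds was counted on some computed cases of the class; for further cases it may hold less often.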